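Picture what the forecaster had on the desk: the two drawn structures, the list of bonds that change, and the questions to be answered. What it did not have was any calculated number. You are in the same position for the next few minutes, so look at the drawings with me.

The reactant is `C/[C:7](N)=[C:1](/N)[CH2:6][CH:4]=O`. C7 and C1 share a double bond, and each of them bears an amino group. C7 also bears a methyl group, while C1 bears the methylene C6, and C6 in turn bears the formyl carbon C4. The product is `C[C:7]1(N)[C:1](N)([CH:4]=O)[CH2:6]1`. What has changed between the two drawings? C6-C7 forms, C1-C4 forms, C6-C4 breaks, and C1-C7 drops to a single bond. In the product C7, C1 and C6 make up a three-membered ring, and the formyl group sits on C1.

Now to the reasoning from the drawings alone. The forecaster reasoned that a carbon group shifting from one carbon to its neighbour, coupled to a ring closure, would have no easy cyclic orbital arrangement open to it. It reasoned that the product would give up a conjugated open chain for a small ring, so a large barrier was expected, though it was mistaken to call the chain conjugated, since the saturated C6 separates the enediamine unit from the formyl group. The forecaster argued that the amino groups should push electron density into the alkene, and it thought that this would help both new bonds. The forecaster pictured C6-C4 as considerably stretched at the transition state, and it expected C6-C7 to be drawn in at the same point. The forecaster judged that the three changes would be coupled and that none would have gone to completion, so it expected a central transition state.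

The RGD1 data set gives the saddle point and the energies: electronic energies at B3LYP-D3/TZVP in the gas phase, each side as the set optimised it. Ours, on the set's geometries, are the bond orders (Wiberg, IAO basis) and the IAO charges, at B3LYP-D3(BJ)/def2-SVP. The set assigned the saddle point to this reaction with a trained classifier, and it reports no path followed from it at a DFT level.

Where do the reacting atoms stand at the saddle point? They form a ring of four atoms, C7, C1, C4 and C6. Take the ring-closing bond to begin with. The optimised structure has a C6-C7 distance of 2.06 Å at the transition state. On that bond, the forecast of 2.05 Å for C6-C7 is 0.01 Å shorter than the calculated value and counts as a hit.

And the bond that the formyl carbon gives up? The saddle point shows a C6-C4 distance of 1.56 Å. The forecast of 2.15 Å for C6-C4 is 0.59 Å longer than the calculated value. Set the other bond of the formyl carbon next to it: C1-C4 at the transition state, 1.57 Å, and C6-C4, 1.56 Å, are about the same.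

How far has each bond come in terms of bond order? For the two bonds that form, C6-C7 stands at 43% of its change in bond order at the transition state, and C1-C4 stands at 80% of its change in bond order. For the one that breaks, C6-C4 stands at 15% of its change in bond order. The former double bond appears as C1-C7 with a bond order of 1.19. Averaging gives you one figure for the whole picture: the three forming and breaking bonds have made 46% of their change in bond order on average. As to the look of the saddle point, the blind forecast that the transition state would be central holds: the saddle point is central.

Now the energies, and you may want to write these down. How do the two sides compare? The calculation finds a 10.7 kcal/mol reaction energy. For the way back there is a reverse barrier of 51.3 kcal/mol above the product. What, finally, does the forward direction cost? The climb comes out as a 62.0 kcal/mol barrier above the reactant. Here the blind forecast of 56.0 kcal/mol for the barrier lies 6.0 kcal/mol under the calculated value.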